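Start with the two partners as drawn. The first, `C[C:2]#[N+:8][O-:7]`, is a chain of three reacting atoms: C2 carries a methyl group and is triply bonded to N8, which bears the formal positive charge, and N8 is joined to O7, which bears the negative one. The second, `C/[CH:6]=[CH:3]\CO`, is an alkene with its two substituents on the same side of the double bond: C6 carries a methyl group and C3 carries a hydroxymethyl group. The product `C[C:2]1=[N:8][O:7][C@@H:6](C)[C@H:3]1CO` is a five-membered ring with two neighbouring stereocentres, at C6 and C3.

The bookkeeping is short. C2-C3 forms, and O7-C6 forms as the second link between the partners. In the drawing C2-N8 drops to a double bond, and C3-C6 drops to a single bond. The whole change reads `C[C:2]#[N+:8][O-:7].C/[CH:6]=[CH:3]\CO>>C[C:2]1=[N:8][O:7][C@@H:6](C)[C@H:3]1CO`, and the reacting atoms make a ring of five atoms at the transition state.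

That leaves the questions a drawing cannot settle. How high is the climb? Where on the path does the top lie? How do the two new links stand at each end of the path? Does anything interrupt the passage from the pair to the ring?

Two conventions come in at this place. On energies, unless something else is named, an energy here is an electronic energy at B3LYP-D3(BJ)/def2-SVP in the gas phase, and a barrier is counted from the complex of the two partners. On bonding, the bond orders are of Wiberg's kind, in the IAO basis.

Now walk the path from the reactant end, watching the two gaps between the partners, carbon to carbon and oxygen to carbon. In the calculation, at 5% of the stretch of the path in which the bonds change the electronic energy at B3LYP-D3(BJ)/def2-SVP in the gas phase is 10.9 kcal/mol above the complex of the two partners, with C2-C3 at 2.57 Å (bond order 0.06), O7-C6 at 2.53 Å (0.06).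

The next thing to look for is the top of the hill and the same two gaps there. The computed path shows that at 33% of that stretch the energy is 17.3 kcal/mol, with C2-C3 at 2.23 Å (bond order 0.30), O7-C6 at 2.30 Å (0.23). As for its place, judged by how far the bond changes have come, the transition state is early. The height of the hill is what decides whether the reaction is worth trying, and it comes at two levels of theory. The path's own figure is a barrier of 17.3 kcal/mol in electronic energy above the complex of the two partners at B3LYP-D3(BJ)/def2-SVP in the gas phase. A single-point energy on the same geometries gives a barrier of 19.6 kcal/mol in electronic energy above the complex of the two partners at ωB97M-V/def2-TZVP//B3LYP-D3(BJ)/def2-SVP in the gas phase.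

Beyond the top, how far along does each new link reach its midpoint? For the carbon-carbon link, C2-C3 is half changed at 46% of the stretch of the path in which the bonds change. For the oxygen-carbon link, O7-C6 is half changed at 55% of that stretch. On the matter of interruptions, the path has a single stage.

What remains is the product end, where the ring is in place and the two links can be read as bonds of the ring. There, at 99% of the stretch of the path in which the bonds change the electronic energy at B3LYP-D3(BJ)/def2-SVP in the gas phase is 28.8 kcal/mol below the complex of the two partners, with C2-C3 at 1.56 Å (bond order 0.96), O7-C6 at 1.61 Å (0.84).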